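The question asks what the step `COC(=O)c1ccc([N+:5]([BH3-:1])=[CH2:3])cc1>>COC(=O)c1ccc([N:5]([BH2:1])[CH3:3])cc1` does to its reacting atoms, and the answer begins at nitrogen N5. In the reactant N5 bears a formal positive charge and has three partners: boron B1, carbon C3 and a carbon of the benzene ring, whose opposite position carries the methyl ester group. B1 bears a formal negative charge and three hydrogens, H1 among them. C3 is a methylene end, joined to N5 by a double bond. The step drawn here, read from left to right, is a hydride shift from boron to carbon in the Lewis adduct of a borane and an imine. The step starts from the Lewis adduct of the borane and the imine, and the B-N bond stays; the saddle point and the path are computed here for that adduct alone, in the gas phase. B1 and C3 are both bonded to N5, so H1 leaves one neighbour of N5 for the other. B1-H1 breaks, H1-C3 forms, and C3-N5 drops to a single bond. In the product `[BH2:1][N:5]([CH3:3])c1ccc(C(=O)OC)cc1`, C3 is a methyl group on N5, with H1 as one of its three hydrogens. B1 is left with two hydrogens and N5 as its third partner. The formal charges on N5 and B1 are gone, and the product as drawn has none. The structures are the gas-phase ones throughout, and a solvent model is laid on them in single-point calculations; one level serves throughout, B3LYP-D3(BJ)/def2-SVP, and the energies are electronic; the zero of every barrier is the reactant at its lowest located minimum. This step's barrier stands at 25.8 kcal/mol in the gas phase and at 27.3 kcal/mol in a conductor-like polarizable continuum model of toluene, and the shift is +1.5 kcal/mol. Across the 108 steps counted in this class, this change of medium moves the barrier by +1.4 kcal/mol in the median; +1.0 kcal/mol to +1.8 kcal/mol covers eight of ten steps; this step is one of the counted; it lies within that span. If a further step of this class is in question, add 1.4 kcal/mol to the value in the gas phase, and the result estimates that step's barrier in the conductor-like model of toluene, the margin being 0.4 kcal/mol (so far does the span reach from its median); the margin is on the shift alone, not on how true the continuum model is. On the present step 25.8 kcal/mol plus 1.4 kcal/mol comes out at 27.2 kcal/mol; the barrier computed in the conductor-like model of toluene is 27.3 kcal/mol; the gap, 0.1 kcal/mol, lies inside the margin; the barrier in the gas phase, left as it is, lies 1.5 kcal/mol from the value computed in the conductor-like model of toluene.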